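`C=C/C=C/[c:5]1o[cH:2][cH:7][cH:1]1.N#C/[CH:9]=[CH:8]/Cl`

On seeing the two structures, the forecaster thought of a ring closure in which the furan supplies four carbons and the alkene two. The forecaster reasoned that the furan should be the electron-rich side, and that the butadienyl group on C5 should push still more density toward the free end, C2. It reasoned that the cyano group would pull density away from the remote alkene carbon, C8, and that this carbon would be the electrophilic one. The forecaster concluded that the contact of C2 with C8 should be the stronger of the two and should be the more advanced at the saddle point. The contact of C5 with C9 was expected to trail, since the forecaster judged both of these carbons to be the substituted and less accessible ones, which is right for C5 but mistaken for C9, as the chlorine-bearing C8 is just as substituted. The forecaster argued that the furan would give up its ring stabilisation and that the adduct should lie only a little below the starting materials; it reasoned that the saddle point would therefore be central. With a single cyano group as the only strong activator, the forecaster expected a moderate barrier.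

Now to names and to what is drawn: partner A is `C=C/C=C/[c:5]1[cH:1][cH:7][cH:2]o1`, which bears C1, C2, C5 and C7, and partner B is `N#C/[CH:9]=[CH:8]/Cl`, which bears C8 and C9. The reaction is `C=C/C=C/[c:5]1o[cH:2][cH:7][cH:1]1.N#C/[CH:9]=[CH:8]/Cl>>C=C/C=C/[C@:5]12O[C@H:2]([CH:7]=[CH:1]1)[C@H:8](Cl)[C@H:9]2C#N`. C5-C9 forms and C2-C8 forms, and an oxygen-bridged bicycle results. Within the old furan, C5-C1 drops to a single bond and C7-C2 drops to a single bond, while C1-C7 rises to a double bond. In the alkene, C9-C8 drops to a single bond. The reacting atoms make a ring of six at the exo transition state.

The geometry comes before any energy. The optimised saddle point has C5-C9 measuring 2.78 Å at the transition state. On that distance, the forecast of 2.40 Å for C5-C9 was 0.38 Å too short. The other new bond appears as C2-C8 measuring 1.86 Å. The forecast of 2.12 Å for C2-C8 was 0.26 Å too long. The vibration that carries the system over the top is a single imaginary frequency of 388i cm-1, and of the stretching of the two forming bonds in the imaginary mode, C2-C8 makes up 94%.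

How far has each bond come? A word on definitions: the bond orders are of Wiberg's kind, in the IAO basis and the charges are IAO charges, at B3LYP-D3(BJ)/def2-SVP. By that yardstick, C2-C8 has made 61% of its change in bond order at the transition state, whereas C5-C9 has made 15% of its change in bond order. For the pair, the two forming bonds have made 38% of their change in bond order on average. As to where the saddle point lies along the path, the blind forecast that the transition state would be central does not hold: the saddle point is early. Charge has moved between the molecules as well: partner A has given up 0.29 e of charge at the transition state.

That leaves the height of the climb. For the convention, energies are given in electronic energy at ωB97X-D/def2-TZVP//B3LYP-D3(BJ)/def2-SVP in the gas phase, unless something else is named, and a barrier is counted from the separated molecules. The product side is reached with a -5.6 kcal/mol reaction energy in electronic energy between the separate, relaxed molecules of the two sides at ωB97X-D/def2-TZVP//B3LYP-D3(BJ)/def2-SVP in the gas phase. The choice of method matters for the climb, and the geometry level itself yields a barrier in electronic energy above the separated molecules at B3LYP-D3(BJ)/def2-SVP in the gas phase that comes to 12.4 kcal/mol. The calculation ends with a barrier in electronic energy above the separated molecules at ωB97X-D/def2-TZVP//B3LYP-D3(BJ)/def2-SVP in the gas phase that comes to 20.1 kcal/mol. Against this figure, the blind forecast of 19.0 kcal/mol for the barrier in electronic energy above the separated molecules at ωB97X-D/def2-TZVP//B3LYP-D3(BJ)/def2-SVP in the gas phase was 1.1 kcal/mol too low, which counts as a hit.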